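`COC[C-:2]([C:3](C)=[CH2:4])[N+:1](C)=[CH2:7]`

I start with what is drawn. C2 carries the formal negative charge and bears a methoxymethyl group. N1 sits next to it and carries the formal positive charge. It holds a methyl group and is double-bonded to C7, a methylene end. C3 sits on the other side of C2. It holds a methyl group too and is double-bonded to C4, a second methylene end. So C7, N1, C2, C3 and C4 make an open chain, with C2 in the middle. I write the step out: `COC[C-:2]([C:3](C)=[CH2:4])[N+:1](C)=[CH2:7]>>COC[C:2]1=[C:3](C)[CH2:4][CH2:7][N:1]1C`.

Now I compare the two sides, atom by atom. On the left, C4 and C7 are the two ends of that chain. On the right they are bonded. So C7-C4 forms, and that is the bond drawn as new. I count the ring on the right-hand side: it has five members. Next I go through the old bonds. N1-C7 drops to a single bond. C3-C4 drops to a single bond. C2-C3 rises to a double bond. Then I check the charges: on the right, N1 and C2 carry no formal charge. The methoxymethyl group stays on C2. The two methyl groups stay on N1 and C3. That settles the drawing.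

The step drawn here, read from left to right, is a 1,5-electrocyclisation of a C-vinyl azomethine ylide.

The bond to watch is C7-C4. I fix my terms now. Bond orders are Wiberg bond orders in the IAO basis. The setting, unless another is named: electronic energy, B3LYP-D3(BJ)/def2-SVP, the gas phase, with a barrier measured from the minimum at the reactant end of the path.

I take the path from the reactant end. How far apart do C7 and C4 stand on the way up? At 25% of the stretch of the path in which the bonds change, the electronic energy at B3LYP-D3(BJ)/def2-SVP in the gas phase is 7.7 kcal/mol above the minimum at the reactant end of the path, with C7-C4 at 2.57 Å (bond order 0.32).

I move on to the saddle point. Where does the transition state lie? The transition state comes at 35% of the stretch of the path in which the bonds change.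

I want its height next. How high is that saddle point? The calculation finds an 8.3 kcal/mol barrier at B3LYP-D3(BJ)/def2-SVP in the gas phase, in electronic energy, above the minimum at the reactant end of the path. Beside it stands a 7.5 kcal/mol barrier at ωB97M-V/def2-TZVP//B3LYP-D3(BJ)/def2-SVP in the gas phase, in electronic energy, above the minimum at the reactant end of the path. The path has a single stage.

I stay with the new bond. How far has it come at the transition state? At the transition state the forming bond stands at 31% of its change in bond order; under 40% counts as early and over 60% as late, so it is early; the per cent of the stretch measures something else, the place on the way.

I go on along the path. How close are C7 and C4 past the saddle point? At 73% of the stretch of the path in which the bonds change, the electronic energy at B3LYP-D3(BJ)/def2-SVP in the gas phase is 7.2 kcal/mol below the minimum at the reactant end of the path, with C7-C4 at 2.01 Å (bond order 0.83).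

The point at 73% of that stretch is not the path's end: its energy stands 37.8 kcal/mol above the minimum at the product end of the path. The calculation gives a reaction energy of -45.0 kcal/mol at B3LYP-D3(BJ)/def2-SVP in the gas phase, in electronic energy, between the minima at the two ends of the path.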